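The bonds to be made and broken stand in `COc1ccc([C:8]#[N+:1][CH-:4]/[CH:6]=[N:7]/C)cc1>>COc1ccc(-[c:8]2[n:7](C)[cH:6][cH:4][n:1]2)cc1`: C8-N7 forms, and no bond is drawn as breaking. C8 carries the methoxyphenyl ring and is drawn triple-bonded to N1. N7 carries a methyl group and ends the chain N1, C4, C6, N7. Joining C8 to N7 closes that chain into a five-membered ring. In the product, C6-N7 drops to a single bond and C4-C6 rises to a double bond, while C8-N1, drawn triple in the reactant, is a ring bond.

The step drawn here, read from left to right, is a ring closure of a C-imidoyl nitrile ylide to an imidazole.

The saddle point and the minima on both sides were optimised at B3LYP-D3(BJ)/def2-SVP, and every other level here is a single point on those structures. The setting, unless another is named: electronic energy, B3LYP-D3(BJ)/def2-SVP, the gas phase, with a barrier measured from the minimum at the reactant end of the path. What does a change of level do to the barrier for closing C8-N7?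

The first single point changes the basis set alone: in electronic energy in the gas phase, the change from B3LYP-D3(BJ)/def2-SVP to B3LYP-D3(BJ)/def2-TZVP//B3LYP-D3(BJ)/def2-SVP moves the barrier, counted from the minimum at the reactant end of the path, by 0.8 kcal/mol: the two values count as about the same. A second functional now comes in on that same basis set: in electronic energy in the gas phase, the change from B3LYP-D3(BJ)/def2-SVP to PBE0-D3(BJ)/def2-TZVP//B3LYP-D3(BJ)/def2-SVP moves the barrier, counted from the minimum at the reactant end of the path, by 0.1 kcal/mol: the two values count as about the same. Two levels remain, and they share a third functional. For the first of this pair, in electronic energy in the gas phase, the change from B3LYP-D3(BJ)/def2-SVP to M06-2X/6-31G(d)//B3LYP-D3(BJ)/def2-SVP moves the barrier, counted from the minimum at the reactant end of the path, by 0.4 kcal/mol: the two values count as about the same. For the second, in electronic energy in the gas phase, the change from B3LYP-D3(BJ)/def2-SVP to M06-2X/6-311+G(d,p)//B3LYP-D3(BJ)/def2-SVP moves the barrier, counted from the minimum at the reactant end of the path, by 0.6 kcal/mol: the two values count as about the same.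

How high, then, is the barrier itself? At the level of the geometry, the ring closure has a barrier of 3.1 kcal/mol in electronic energy above the minimum at the reactant end of the path at B3LYP-D3(BJ)/def2-SVP in the gas phase. The first single point gives the same step a barrier of 3.9 kcal/mol in electronic energy above the minimum at the reactant end of the path at B3LYP-D3(BJ)/def2-TZVP//B3LYP-D3(BJ)/def2-SVP in the gas phase. Next in the same order comes a barrier of 3.2 kcal/mol in electronic energy above the minimum at the reactant end of the path at PBE0-D3(BJ)/def2-TZVP//B3LYP-D3(BJ)/def2-SVP in the gas phase. The pair that shares a functional opens with a barrier of 3.5 kcal/mol in electronic energy above the minimum at the reactant end of the path at M06-2X/6-31G(d)//B3LYP-D3(BJ)/def2-SVP in the gas phase. It closes with a barrier of 3.7 kcal/mol in electronic energy above the minimum at the reactant end of the path at M06-2X/6-311+G(d,p)//B3LYP-D3(BJ)/def2-SVP in the gas phase.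

What separates the open chain from the finished imidazole? At the level of the geometry, the calculation finds a reaction energy of -57.5 kcal/mol in electronic energy between the minima at the two ends of the path at B3LYP-D3(BJ)/def2-SVP in the gas phase. The first single point has a reaction energy of -54.2 kcal/mol in electronic energy between the minima at the two ends of the path at B3LYP-D3(BJ)/def2-TZVP//B3LYP-D3(BJ)/def2-SVP in the gas phase. Next stands a reaction energy of -62.5 kcal/mol in electronic energy between the minima at the two ends of the path at PBE0-D3(BJ)/def2-TZVP//B3LYP-D3(BJ)/def2-SVP in the gas phase. The pair then gives a reaction energy of -65.7 kcal/mol in electronic energy between the minima at the two ends of the path at M06-2X/6-31G(d)//B3LYP-D3(BJ)/def2-SVP in the gas phase. Its second member has a reaction energy of -63.9 kcal/mol in electronic energy between the minima at the two ends of the path at M06-2X/6-311+G(d,p)//B3LYP-D3(BJ)/def2-SVP in the gas phase.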